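Both paths start from the same molecule, `O=[C:4]1[CH:6]=[CH:7][NH:2]1`, a ring of four atoms in which the carbonyl carbon C4 is bonded to the nitrogen N2 and to C6, while C7 links C6 and N2. Both paths open this ring at the same place. N2-C4 breaks. C4-C6 rises to a double bond, C7-C6 drops to a single bond, and N2-C7 rises to a double bond. The open chain that results carries a ketene end at C4 and an imine end at N2. The fork lies in the product alone, in the arrangement drawn about the new double bond N2-C7. Path 2 leads to `[H]/N=C\C=C=O` and path 1 leads to `[H]/N=C/C=C=O`; the two structures have the same atoms joined in the same way and are told apart by the stereo marks at the imine. In each path the reacting atoms form a ring of four atoms at the transition state.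

With identical bond changes, three questions remain open. How far has the ring bond gone at each saddle point? How is the charge spread over the two atoms that part? How high is each barrier?

A convention comes before the answers: by bond order is meant the Wiberg bond order in the IAO basis, by charge the IAO charge, at B3LYP-D3(BJ)/def2-SVP. On where the saddle points stand along the way, the calculation finds that the transition state is central in both paths. The breaking bond is taken up next, starting with path 2, where N2-C4 has covered 60% of the way to its product bond order at the transition state of path 2. On path 1, N2-C4 has covered 47% of the way to its product bond order at the transition state of path 1.

The two atoms that separate are the nitrogen and the carbonyl carbon, and their charges describe how the electrons of the ring bond are divided between them. The saddle point of path 2 shows a charge of -0.53 e on N2 at the transition state of path 2 and a charge of 0.44 e on C4. The saddle point of path 1 shows a charge of -0.44 e on N2 at the transition state of path 1 and a charge of 0.47 e on C4.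

Now the energies, for which the level is ωB97M-V/def2-TZVP//B3LYP-D3(BJ)/def2-SVP in the gas phase and the energies are given in electronic energy, unless something else is named; a barrier is counted from the minimum at the reactant end of the path. The common zero of both paths is the closed ring. According to the computed energies, going from path 1 to path 2 raises the barrier in electronic energy above the minimum at the reactant end of the path at ωB97M-V/def2-TZVP//B3LYP-D3(BJ)/def2-SVP in the gas phase by 17.3 kcal/mol, from 9.9 kcal/mol to 27.2 kcal/mol. As a verdict, path 1 is favoured over path 2, of the paths computed. A second pair of barriers is available for the same two saddle points. Path 2 has a barrier on path 2 of 24.4 kcal/mol in electronic energy above the minimum at the reactant end of the path at B3LYP-D3(BJ)/def2-SVP in the gas phase. Path 1 has a barrier on path 1 of 7.2 kcal/mol in electronic energy above the minimum at the reactant end of the path at B3LYP-D3(BJ)/def2-SVP in the gas phase.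

The open-chain products are also set against the ring. For the two ends of each path, the reaction energy in electronic energy between the minima at the two ends of the path at ωB97M-V/def2-TZVP//B3LYP-D3(BJ)/def2-SVP in the gas phase on path 2, -7.9 kcal/mol, is higher than that on path 1, -10.6 kcal/mol.

What distinguishes the two transition states, given that they change the same bonds? For the ring bond, the share of its change in bond order that N2-C4 has made at the transition state of path 2, 60%, is larger than that at the transition state of path 1, 47%. For the carbonyl carbon, the charge on C4 at the transition state of path 1, 0.47 e, is more positive than that at the transition state of path 2, 0.44 e. Does the charge on the nitrogen go along with the barrier in this pair? In this pair the lower barrier in electronic energy above the minimum at the reactant end of the path at ωB97M-V/def2-TZVP//B3LYP-D3(BJ)/def2-SVP in the gas phase goes with the less negative charge on N2 at the transition state.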